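In the reaction as drawn, `C[O:6][C:7]Cl.C[SiH:8](C)C>>C[O:6][C@H:7](Cl)[Si:8](C)(C)C`, C7-Si8 forms, C7-H8 forms and Si8-H8 breaks. The step drawn here, read from left to right, is an insertion of a singlet carbene into the Si-H bond of a hydrosilane.

What is the carbon partner on the left? It is the carbene `C[O:6][C:7]Cl`. Its reacting atom C7 has two bonds as drawn, one to O6 of a methoxy group and one to chlorine, and it carries no hydrogen.

And the silicon partner? It is the hydrosilane `C[SiH:8](C)C`, in which Si8 bears three methyl groups and H8 is the one hydrogen on silicon.

What stands on the right? One molecule, `CO[C@H](Cl)[Si](C)(C)C`. Neither side shows a formal charge on any atom.

What has become of the reacting atoms there? C7 now has four different substituents, the methoxy group, chlorine, the trimethylsilyl group and the former H8, and the drawing gives it one definite configuration. All four bonds of Si8 go to carbon, and the former H8 is bonded to C7 alone.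

The level is B3LYP-D3(BJ)/def2-SVP in the gas phase, for geometries and harmonic frequencies too; a reaction energy here is the product side's energy less the reactant side's, taken between the separate, relaxed molecules of the two sides; throughout this class two molecules become one. In electronic energy the reaction energy is -65.9 kcal/mol, with zero-point energy -61.7 kcal/mol: this step's correction comes to +4.2 kcal/mol. Every vibration keeps some energy even at absolute zero, its zero-point energy; one molecule made from two has more vibrations than the two had together. Across all classes, over 22,029 computed steps in which two molecules become one (none larger than 28 non-hydrogen atoms), the median of the corrections is +4.5 kcal/mol and four in five fall between +3.4 kcal/mol and +5.6 kcal/mol; so a step of no known class is estimated by its electronic reaction energy plus 4.5 kcal/mol, with 1.1 kcal/mol as the margin. That count is mostly of cycloadditions, though, and a whole class of any kind can lie outside its margin. The 39 steps counted for this class have their median correction at +5.0 kcal/mol, and four in five of the corrections lie between +4.4 kcal/mol and +5.6 kcal/mol; this step's own correction lies under that range. The finer rule puts the reaction energy with zero-point energy of a further step of the class at its electronic reaction energy plus 5.0 kcal/mol, margin 0.6 kcal/mol, that range's farthest reach from its median; both margins are on the correction between the two kinds of energy, neither on the level's own error. Worked on this step, the rule by the count of molecules gives -61.4 kcal/mol; computed: -61.7 kcal/mol; 0.3 kcal/mol apart, inside the count's margin of 1.1 kcal/mol. The class's rule on this step: -65.9 kcal/mol plus 5.0 kcal/mol gives -60.9 kcal/mol, 0.8 kcal/mol from the computed -61.7 kcal/mol, outside the class's margin of 0.6 kcal/mol; here the coarser rule comes nearer.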